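`FC(F)(F)[C:3]([O:5][C@H:2](C1OCCO1)[CH:7]=[CH2:9])=[NH:1]`

The bond to be made is N1-C9 and the bond to be broken is O5-C2, in the reaction `FC(F)(F)[C:3]([O:5][C@H:2](C1OCCO1)[CH:7]=[CH2:9])=[NH:1]>>FC(F)(F)[C:3](=[O:5])[NH:1][CH2:9]/[CH:7]=[CH:2]\C1OCCO1`. The step drawn here, read from left to right, is a [3,3]-sigmatropic rearrangement of an allylic imidate to an amide (the Overman type).

What does the reactant hold? Its reacting atoms run as one open chain: N1, C3, O5, C2, C7, C9. N1 carries one hydrogen and is double-bonded to C3. C3 bears the trifluoromethyl group and is single-bonded to O5, and O5 links it to C2. At the far end of the chain, C7 carries one hydrogen and is double-bonded to C9, a terminal methylene carbon.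

What sits at C2? This carbon is the stereocentre of the reactant. It carries one hydrogen, O5, the vinyl group through C7, and a five-membered ring with two oxygen atoms, attached through the ring carbon that stands between those two oxygens. None of the ring's atoms is among the reacting atoms.

Which other bonds change? There are four. C3-O5 rises to a double bond and N1-C3 drops to a single bond. On the carbon side, C2-C7 rises to a double bond and C7-C9 drops to a single bond.

What shape do the reacting atoms take at the saddle point? There, N1, C3, O5, C2, C7 and C9 form a ring of six atoms, a chair.

What is new in the product `[O:5]=[C:3]([NH:1][CH2:9]/[CH:7]=[CH:2]\C1OCCO1)C(F)(F)F`? It is an amide: C3 is a carbonyl carbon bonded to O5, and N1 bears C9 and one hydrogen. C2 is an alkene carbon bearing one hydrogen and the five-membered ring, and across the C2-C7 double bond that ring stands cis to C9.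

Barriers from the reactant at its lowest located minimum, in electronic energy, in the gas phase, on geometries optimised at B3LYP-D3(BJ)/def2-SVP. Between B3LYP/def2-SVP and B3LYP-D3(BJ)/def2-SVP this step's barrier moves by -3.8 kcal/mol: from 37.7 kcal/mol to 33.9 kcal/mol. The class's own record, 85 steps computed alike: a median move of -3.4 kcal/mol, eight of ten from -5.6 kcal/mol to -2.1 kcal/mol: this step lies inside that span. Add the class's median to a barrier at B3LYP/def2-SVP: in eight of ten or more of these steps the sum lay within 2.2 kcal/mol of the barrier at B3LYP-D3(BJ)/def2-SVP; on a next step of the class allow for as much. Tried on this step: 34.3 kcal/mol expected, 33.9 kcal/mol found at B3LYP-D3(BJ)/def2-SVP: off by 0.4 kcal/mol, inside the allowance.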